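Look at what hangs on the reacting atoms in `COC(=O)[C:2](S(C)(=O)=O)=[N+:9]=[N-:4].N#CC[C:5]#[CH:8]>>COC(=O)[C@@:2]1(S(C)(=O)=O)[N:9]=[N:4][CH:8]=[C:5]1CC#N`. The diazo carbon C2 carries two groups, a methyl ester and a methylsulfonyl group, and it has no hydrogen. Its neighbour N9 is the inner nitrogen of the diazo group, drawn with a formal plus charge, and N4 is the outer nitrogen, drawn with a formal minus charge. The alkyne has two different ends. C8 is the terminal carbon and carries a hydrogen. C5 is the internal carbon, and it carries a methylene group that leads on to the cyano group.

Which end meets which atom of the diazo compound? The product as drawn answers that: C2 is bonded to C5, and N4 is bonded to C8. So the diazo carbon goes to the substituted alkyne carbon, and the outer nitrogen goes to the carbon with the hydrogen. Following the bonds round the product gives C2, N9, N4, C8, C5 and back to C2, a ring of five atoms. Nothing is lost from either partner: every atom of both ends up in `COC(=O)[C@@:2]1(S(C)(=O)=O)[N:9]=[N:4][CH:8]=[C:5]1CC#N`. C2 now has four different groups on it, the ester, the sulfonyl group, N9 and C5, so it is a stereocentre. C8 keeps its hydrogen, and C5 keeps its cyanomethyl arm. None of the bonds inside the ester, sulfonyl or cyano groups changes. At the transition state the reacting atoms form a ring of five atoms, with the ester carbonyl group s-trans to the reacting C2-N9 double bond.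

What does it cost to reach that point?

No structure was relaxed in a solvent: each number there rests on single points at the gas-phase geometries and is set against the gas phase; energies are electronic, at B3LYP-D3(BJ)/def2-SVP, the barrier counted from the complex of the two partners; 0.5 kcal/mol or less counts as about the same. For this step the calculation finds a barrier of 24.0 kcal/mol in the gas phase. With the conductor-like model, acetonitrile leaves the barrier unchanged to the tenth of a kcal/mol; toluene leaves it unchanged to the tenth of a kcal/mol: both count as about the same as in the gas phase. With SMD, acetonitrile lowers the barrier by 0.1 kcal/mol; toluene leaves it unchanged to the tenth of a kcal/mol: both count as about the same as in the gas phase. For each solvent the two continuum models, the conductor-like one and SMD, give barriers within 0.5 kcal/mol of each other. Charges are IAO charges. The labelled atoms are the diazo carbon C2, the nitrogens N9 and N4, and the alkyne carbons C5 and C8; at them C2-C5 and N4-C8 form, C2-N9 drops to a single bond, C5-C8 goes from triple to double, and N9-N4 is drawn double on both sides. Signs aside, the labelled atoms bear 0.26 e less charge at the transition state than at the reactant end of the path. In every 100 steps computed alike whose labelled atoms bear over 0.10 e less charge, signs aside, at the transition state, acetonitrile in the conductor-like model lowers the barrier in 31, raises it in 34 and leaves it about the same in 35: this step belongs to the 35 with about the same barrier; in SMD acetonitrile leaves this step's barrier about the same.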